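Student: How high is the barrier when two neighbouring carbons swap their substituents, and how well can I judge that from related reactions?

Tutor: Start with the drawings. The reactant is `C[CH2:4][C@@H:3](N)[C@H:2](C)[O:7]N`, the product `C[CH2:4][C@H:2](C)[C@@H:3](N)[O:7]N`. In the reactant C3 carries the ethyl group through C4, together with an amino group, and its neighbour C2 carries a methyl group and the aminooxy group through O7. In the product the two groups have changed places: C4 now sits on C2, and O7 sits on C3. Read as bonds, C2-C4 forms and C3-O7 forms, while C3-C4 breaks and C2-O7 breaks. The bond between C2 and C3 is drawn single on both sides. The reacting atoms form a ring of four atoms at the transition state, with C4 and O7 passing across in opposite directions.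

Now we want a number, and for that we need neighbours. By what do reactions count as neighbours, and how many are there?

What makes these reactions one class: C2-C4 and C3-O7 form, and C3-C4 and C2-O7 break; one reactant molecule; the RGD1 data set, computed anew at B3LYP-D3(BJ)/def2-SVP. Nothing else is shared by rule. The numbers of the class are counted over the 57 reactions of this class from the RGD1 data set that we have computed anew, each with a path of our own that joins its two ends.

Before the energies, the convention: what follows is electronic energy at ωB97M-V/def2-TZVP on geometries from B3LYP-D3(BJ)/def2-SVP in the gas phase wherever nothing else is named, with each barrier counted from the minimum at the reactant end of the path. Counted that way, the anchor is a median barrier of the class of 86.7 kcal/mol in electronic energy above the minimum at the reactant end of the path. Toward the top of the spread stands a 90th-percentile barrier of the class of 93.4 kcal/mol.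

What does the card say for our molecule, when our molecule itself is kept out of the count? Here the class card's estimate of 86.6 kcal/mol for the barrier in electronic energy above the minimum at the reactant end of the path at ωB97M-V/def2-TZVP//B3LYP-D3(BJ)/def2-SVP in the gas phase, made without this reaction, came out 7.1 kcal/mol too low. How good is such an estimate across the set? The test of the card yields a mean absolute error of 4.1 kcal/mol for the card's own estimate of the barrier in electronic energy (the median of the other members), each member left out in turn, and for 32% of the members the left-out estimate lies within two kcal/mol of the calculated barrier.

Next come the reaction's own energies. For this swap the calculation finds a barrier of 93.7 kcal/mol in electronic energy above the minimum at the reactant end of the path at ωB97M-V/def2-TZVP//B3LYP-D3(BJ)/def2-SVP in the gas phase. Between the two isomers it gives a reaction energy of -4.4 kcal/mol in electronic energy between the minima at the two ends of the path at ωB97M-V/def2-TZVP//B3LYP-D3(BJ)/def2-SVP in the gas phase.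

Last, the geometry of the four-atom ring. How far apart are the partners at the saddle point? The optimised structure has lengths of 2.13 Å for C2-C4 and 2.35 Å for C3-O7 and 2.27 Å for C3-C4 and 2.07 Å for C2-O7 at the transition state. The same card can be asked for lengths. For the carbon that arrives, the class card's estimate of 2.16 Å for C2-C4 at the transition state, made without this reaction, came out 0.03 Å too long; for the oxygen that arrives, the class card's estimate of 2.39 Å for C3-O7 at the transition state, made without this reaction, came out 0.04 Å too long. The spread of that second length runs from a 10th-percentile C3-O7 length of 1.96 Å at the transition states of the class to a 90th-percentile C3-O7 length of 2.48 Å. For the carbon that leaves, the class card's estimate of 2.23 Å for C3-C4 at the transition state, made without this reaction, came out 0.04 Å too short; for the oxygen that leaves, the class card's estimate of 2.18 Å for C2-O7 at the transition state, made without this reaction, came out 0.11 Å too long.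

Which of the four changes has come how far? A word on the measure: the bond orders are of Wiberg's kind, in the IAO basis, at B3LYP-D3(BJ)/def2-SVP. Of the two departures, at the transition state, C3-C4 and C2-O7 are about equally far along. Of the two arrivals, at the transition state, C3-O7 is less advanced than C2-C4. Setting departure against arrival at C4, at the transition state, C2-C4 is less advanced than C3-C4. As for where the saddle point lies along the path, this is a central transition state.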